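Question: for the reaction `[CH2:1]=[CH2:4].CC1(C)C[C:7]1([O:9]C)[NH2:2]>>C[O:9][CH2:4][CH3:1].[H]/[N:2]=[C:7]1\CC1(C)C`, which bonds change, in what sequence, and how high is the barrier?

C7 carries two heteroatom groups, the methoxy group through O9 and the amino group through N2. N2 bears H2 and one further hydrogen. C7 is also a corner of a three-membered carbon ring. Of the other two ring carbons, one bears two methyl groups and the other is a methylene. The partner, ethylene, offers C1 and C4, two methylene ends that carry only hydrogen.

Reading the two sides against each other gives the bond changes. Two bonds form and two break: C1-H2 and C4-O9 are new, while N2-H2 and C7-O9 are lost. C7-N2 rises to a double bond, and C4-C1 drops to a single bond. The methoxy group has moved from the ring to C4, and H2 has moved from nitrogen to C1, so the two former ethylene carbons now make up an ethyl group on oxygen. The ring stays in place, and N2 keeps one hydrogen. The reacting atoms H2, N2, C7, O9, C4 and C1 form a ring of six atoms at the transition state.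

The forecaster reasoned that these atoms would pass through one cyclic transition state with no intermediate, so the path should run in one stage. It reasoned that breaking the saturated C7-O9 bond would be the expensive part, since the oxygen would have to attach to an alkene carbon with no polarisation to invite it. The nitrogen lone pair should help by pushing toward the new double bond as the oxygen left. The forecaster argued that ethylene would offer no stabilising substituent for either new bond, and it expected that cost to appear in the barrier. The forecaster judged that the transition state should be late, since the new carbon-nitrogen double bond and the cleavage of C7-O9 would have to be largely developed before the energy turned over. The forecaster thought that N2-H2 should lengthen before C1-H2 was properly formed, since the ethylene carbon would become receptive only once the oxygen had begun to bond at C4.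

Now to the calculated path. Barriers are counted from the complex of the two partners; unless something else is named they are given in electronic energy, in the gas phase, at B3LYP-D3(BJ)/def2-SVP. The bond orders are of Wiberg's kind, in the IAO basis.

The four bonds to watch are C1-H2 and C4-O9 on the ethylene side, and N2-H2 and C7-O9 on the other. 3% into the stretch of the path in which the bonds change, the electronic energy at B3LYP-D3(BJ)/def2-SVP in the gas phase stands at 23.3 kcal/mol above the complex of the two partners; C1-H2 is 2.00 Å long (bond order 0.04), C4-O9 is 2.14 Å long (0.09), N2-H2 is 1.01 Å long (0.87), C7-O9 is 1.51 Å long (0.85).

How high is the top of the path? The calculation finds a barrier of 64.2 kcal/mol in electronic energy above the complex of the two partners at B3LYP-D3(BJ)/def2-SVP in the gas phase. Beside it stands a barrier of 70.8 kcal/mol in electronic energy above the complex of the two partners at ωB97M-V/def2-TZVP//B3LYP-D3(BJ)/def2-SVP in the gas phase. On the height of the climb, the blind forecast of 50.0 kcal/mol for the barrier in electronic energy above the complex of the two partners at B3LYP-D3(BJ)/def2-SVP in the gas phase lies 14.2 kcal/mol under the calculated value.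

Where on the path does this top lie? The transition state lies at 47% of the stretch of the path in which the bonds change. The blind forecast that the transition state would be late does not hold: judged by how far the bond changes have come, the transition state is central.

Do the bonds change one after the other? Take the two bonds at O9 to begin with. C4-O9 is half changed at 44% of the stretch of the path in which the bonds change, and C7-O9 is half changed at 44% of that stretch. Along the path C4-O9 and C7-O9 change together, and C4-O9 and C7-O9 are about equally far along at the transition state.

The two bonds at H2 are the next pair to examine. N2-H2 is half changed at 47% of the stretch of the path in which the bonds change, and C1-H2 is half changed at 48% of that stretch. For this pair, the blind forecast that N2-H2 would change before C1-H2 along the path does not hold: along the path N2-H2 and C1-H2 change together.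

What remains is the overall form of the path. The forecast that the path would run in one stage holds: the path has a single stage.

Behind the transition state, the same four bonds come up for a second look. 51% into the stretch of the path in which the bonds change, the electronic energy at B3LYP-D3(BJ)/def2-SVP in the gas phase stands at 61.4 kcal/mol above the complex of the two partners; C1-H2 is 1.30 Å long (bond order 0.57), C4-O9 is 1.75 Å long (0.65), N2-H2 is 1.41 Å long (0.32), C7-O9 is 1.87 Å long (0.35).

The point at 51% of that stretch is not the path's end: its energy stands 54.8 kcal/mol above the minimum at the product end of the path. The calculation gives a reaction energy of 6.6 kcal/mol in electronic energy between the minima at the two ends of the path at B3LYP-D3(BJ)/def2-SVP in the gas phase.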